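What happens to this furan cycloaddition when the group on the aldehyde partner is changed from 4-bromophenyl to fluoro?

Let us begin with the drawing. For the 4-bromophenyl member the reaction is `CO[c:9]1o[cH:8][cH:2][cH:3]1.Brc1ccc(C[CH:6]=[O:7])cc1>>CO[C@@:9]12O[C@@H:8]([CH:2]=[CH:3]1)[C@@H:6](Cc1ccc(Br)cc1)[O:7]2`. The furan `CO[c:9]1[cH:3][cH:2][cH:8]o1` carries its methoxy group on C9, a reacting atom, and C8 on the other side of the ring oxygen bears a hydrogen. The aldehyde `[O:7]=[CH:6]Cc1ccc(Br)cc1` brings C6 and O7, and its C6 is joined to a methylene that holds the 4-bromophenyl group. Two bonds form, C8-C6 and C9-O7. In the fluoro member the furan stays the same and the aldehyde is `[O:7]=[CH:6]CF`. The one change sits on that methylene, next to C6, an atom that gains a bond.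

From the structures alone, what should that change do? The forecaster reasoned that the barrier would depend mainly on how electrophilic C6 is. The forecaster argued that a fluorine on the methylene would pull density away from the carbonyl and make C6 a better target for C8. It reasoned that the saturated carbon would insulate the 4-bromophenyl ring from the carbonyl and leave only a mild pull. It thought that the fluorine would also demand less room. The forecaster expected the fluoro member to have the lower barrier by a stated margin.

Unless the sentence names something else, read every energy as electronic energy at ωB97M-V/def2-TZVP on geometries from B3LYP-D3(BJ)/def2-SVP in the gas phase and every barrier as measured from the separated molecules. The blind forecast that the fluoro member would have the lower barrier holds: the barrier in electronic energy above the separated molecules at ωB97M-V/def2-TZVP//B3LYP-D3(BJ)/def2-SVP in the gas phase for the 4-bromophenyl member, 12.5 kcal/mol, is higher than that for the fluoro member, 10.9 kcal/mol. As for the size of the gap, the blind forecast of 2.0 kcal/mol for the gap by which the fluoro member would lie below the other, both barriers taken in electronic energy above the separated molecules at ωB97M-V/def2-TZVP//B3LYP-D3(BJ)/def2-SVP in the gas phase, came out 0.4 kcal/mol too large, which counts as a hit. Read from one member to the other, the barrier in electronic energy above the separated molecules at ωB97M-V/def2-TZVP//B3LYP-D3(BJ)/def2-SVP in the gas phase of the 4-bromophenyl member lies 1.6 kcal/mol above that of the fluoro member.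

Now look at each transition state, taking the bonds one at a time. The changed group stands next to C6, and the bond to ask about is C8-C6. The 4-bromophenyl member has a C8-C6 distance of 1.78 Å at the transition state of the 4-bromophenyl member. The fluoro member has a C8-C6 distance of 1.81 Å at the transition state of the fluoro member.

Bond progress needs a convention of its own: bond orders are Wiberg bond orders in the IAO basis, at B3LYP-D3(BJ)/def2-SVP. Next comes C9-O7, and with it the progress of both forming bonds: the two members are about the same in the C9-O7 distance, the mean share of their change in bond order that the two forming bonds have made and the synchronicity, all at the transition state. Within each member the two bonds can be set side by side. C8-C6 is further along than C9-O7 at the transition state of the 4-bromophenyl member, and at the transition state of the fluoro member, C9-O7 is less advanced than C8-C6.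

Along the path, the transition state is central in both members. Where does the step end? Here the reaction energy in electronic energy between the separate, relaxed molecules of the two sides at ωB97M-V/def2-TZVP//B3LYP-D3(BJ)/def2-SVP in the gas phase for the fluoro member, -8.4 kcal/mol, and that for the 4-bromophenyl member, -7.6 kcal/mol, are about the same. Last comes the second pair of barriers: the barrier in electronic energy above the separated molecules at B3LYP-D3(BJ)/def2-SVP in the gas phase for the 4-bromophenyl member, 9.2 kcal/mol, is higher than that for the fluoro member, 8.0 kcal/mol.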